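Which bonds change in the step `CC(=O)O[C:5]1=[C:3](C)[O:1][C:8](=[O:7])[C:9]1=[O:6]>>CC(=O)O[C:5]([C:3](C)=[O:1])=[C:9]=[O:6].[C-:8]#[O+:7]`, and how high is its barrier?

As drawn, from left to right, this step is a loss of carbon monoxide from a furan-2,3-dione to an alpha-oxoketene.

O1-C8 and C8-C9 are the two bonds that break, and both belong to C8. No new bond joins atoms that were apart. The reactant, `CC(=O)O[C:5]1=[C:3](C)[O:1][C:8](=[O:7])[C:9]1=[O:6]`, is a five-membered ring running O1, C3, C5, C9, C8 and back to O1. C8 is a carbonyl carbon: it is bonded to the ring oxygen O1 and to C9, and it bears O7 as its carbonyl oxygen. Next to it, C9 is a ketone carbon bearing O6. The ring's carbon-carbon double bond joins C3 and C5; C3 carries a methyl group and C5 an acetoxy group. C8 and O7 depart as carbon monoxide, `[C-:8]#[O+:7]`, with C8-O7 drawn as a triple bond. The new feature of the open chain `CC(=O)O[C:5](=[C:9]=[O:6])[C:3](C)=[O:1]` is a pair of cumulated double bonds at C9: C9-C5 rises to a double bond, and C9 now bears only C5 and O6. C5-C3 drops to a single bond, and O1-C3 rises to a double bond, which makes C3 a ketone carbon.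

Measured from the reactant at its lowest located minimum, the two barriers share one level, B3LYP-D3(BJ)/def2-SVP in the gas phase, which also gave geometries and harmonic frequencies; in this class one molecule passes through the saddle point.

No vibration is ever at rest; what all of them keep at absolute zero is the zero-point energy, and its change enters the barrier.

This step has an electronic barrier of 31.1 kcal/mol; with zero-point energy it stands at 28.2 kcal/mol: a correction of -2.9 kcal/mol.

Four in five of 337 counted steps of the class show a correction from -3.0 kcal/mol to -2.6 kcal/mol, median -2.8 kcal/mol; this step's correction lies inside that range.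

The rule to carry over: electronic barrier less 2.8 kcal/mol gives the barrier with zero-point energy, within 0.2 kcal/mol for at least four in five counted steps.

Applied here the rule yields 28.3 kcal/mol, the calculation 28.2 kcal/mol; that leaves 0.1 kcal/mol, which is inside the margin.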